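The question is which bonds change in the step `CC(=O)[C:7]#[N+:6][O-:5].FC(F)(F)C(F)(F)[CH:4]=[CH2:3]>>CC(=O)[C:7]1=[N:6][O:5][CH2:3][C@@H:4]1C(F)(F)C(F)(F)F`, and how high its barrier is.

The acetyl group sits on C7, the carbon end of the nitrile oxide, so a carbonyl carbon is bonded directly to a reacting atom. C7 carries a triple bond to N6, N6 bears the formal positive charge, and the terminal O5 bears the formal negative charge. The other molecule is an alkene with a pentafluoroethyl group on C4, the inner carbon of the double bond, and two hydrogens on C3, the methylene end. In that group, the carbon bonded to C4 carries two fluorines and the next carbon carries three. The carbonyl and the five carbon-fluorine bonds stand unchanged on both sides of the arrow.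

Reading across the arrow, C7-C4 and O5-C3 form in the same step. C7-N6 drops to a double bond, and C4-C3 drops to a single bond. N6-O5 is drawn as a single bond on both sides of the arrow. The formal charges are gone in the product as drawn, where N6 is a neutral ring nitrogen. C7, N6, O5, C3 and C4 make a ring of five atoms in that sequence, and the bond from C4 to C7 closes it. O5 is bonded to the methylene carbon C3, so the pentafluoroethyl group stands on C4, next to C7 and its acetyl group. C4 keeps its hydrogen and is a stereocentre as drawn, with C7, C3, the pentafluoroethyl group and that hydrogen around it. At the transition state the reacting atoms form a ring of five atoms. How high does that saddle point lie?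

Each number in a solvent rests on single points at the gas-phase geometries, in electronic energy at B3LYP-D3(BJ)/def2-SVP, and is set against the gas phase; the barrier is counted from the complex of the two partners; up to 0.5 kcal/mol counts as about the same. For this step the calculation gives a barrier of 13.2 kcal/mol in the gas phase. For acetonitrile, the conductor-like model lowers the barrier by 0.5 kcal/mol; SMD lowers it by 0.7 kcal/mol: the first counts as about the same as in the gas phase. For toluene, the conductor-like model lowers the barrier by 0.3 kcal/mol; SMD lowers it by 0.1 kcal/mol: both count as about the same as in the gas phase. In the conductor-like model the barrier comes out about the same in acetonitrile and in toluene: 0.2 kcal/mol apart. The charges are IAO charges. The labelled atoms are C7, N6 and O5 of the nitrile oxide and C4 and C3 of the alkene, and at them C7-C4 and O5-C3 form, C7-N6 drops to a double bond and C4-C3 drops to a single bond. Signs aside, the labelled atoms bear 0.20 e less charge at the transition state than at the reactant end of the path. Of every 100 steps computed alike whose labelled atoms bear over 0.10 e less charge, signs aside, at the transition state, acetonitrile in the conductor-like model lowers the barrier in 31, leaves it about the same in 35 and raises it in 34: this step is one of the 35 with about the same barrier; in SMD acetonitrile lowers this step's barrier.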